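`[N-:1]=[N+:6]=[O:5].CNC(=O)[CH:2]=[CH2:7]>>CNC(=O)[C@@H:2]1[O:5][N:6]=[N:1][CH2:7]1`

`[N-:1]=[N+:6]=[O:5].CC(C)(C)[CH:2]=[CH2:7]>>CC(C)(C)[C@H:2]1[O:5][N:6]=[N:1][CH2:7]1`

The pair shown is made of two reactions of a single class: each time, from left to right as drawn, a 1,3-dipolar cycloaddition of nitrous oxide to an alkene.

One swap separates the two drawings: the methylcarbamoyl member has a methylcarbamoyl group on C2, and the tert-butyl member has a tert-butyl group on that same carbon. Left-hand side, both members: nitrous oxide, drawn as the chain N1, N6, O5 with a negative charge on N1 and a positive charge on N6, beside an alkene with its double bond between C2 and C7, C7 being the methylene end. Right-hand side, both members: one neutral molecule, a ring of five atoms running C2, O5, N6, N1, C7 and back to C2. Two bonds form, O5-C2 and N1-C7. O5-N6 drops to a single bond, C2-C7 drops to a single bond, and the two drawn charges are gone. On each side the changed group sits on an atom whose bonds change: an alkene carbon on the left, the ring carbon bonded to O5 on the right.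

Reactants and products keep their gas-phase structures, and the solvent model is applied to these in a single-point calculation; right-hand side less left-hand side, taken between the separate, relaxed molecules of the two sides: that is either member's reaction energy; the four reaction energies are electronic energies, computed at B3LYP-D3(BJ)/def2-SVP; lower means further towards the negative; at 1.0 kcal/mol or less apart, two reaction energies are too close to call.

For the reaction energy in the gas phase the calculation returns -9.7 kcal/mol for the methylcarbamoyl member and -10.6 kcal/mol for the tert-butyl member: a difference of 0.9 kcal/mol, too close to call.

Taken in a conductor-like polarizable continuum model of toluene, the reaction energy is -9.5 kcal/mol in the methylcarbamoyl member's case and -12.1 kcal/mol in the tert-butyl member's; the tert-butyl member's reaction energy is the lower of the two, by 2.6 kcal/mol.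

Subtracting the methylcarbamoyl member's reaction energy from the tert-butyl member's gives the energy of a formal exchange: the tert-butyl member's reaction forwards, the methylcarbamoyl member's backwards.

On going from the gas phase to the conductor-like model of toluene the reaction energy of the methylcarbamoyl member shifts by +0.2 kcal/mol, the one of the tert-butyl member by -1.5 kcal/mol; the difference reads -0.9 kcal/mol in the gas phase and -2.6 kcal/mol in the conductor-like model of toluene and so changes by 1.7 kcal/mol.

In this class, where 242 pairs of 211 reactions are counted, signs aside, the median is 1.0 kcal/mol for a reaction energy's shift and 0.3 kcal/mol for a difference's change, and 0.6 kcal/mol bounds the change in eight pairs out of ten; a lower member is named in the gas phase in 177 pairs; in the conductor-like model of toluene that member stays lower in 166, gives way in none, and the call is too close in 11; the pairs counted for the class include this pair.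

If a pair is a new one of this class, carry the difference in the gas phase over unchanged; eight times out of ten the difference in the conductor-like model of toluene lies within 0.6 kcal/mol of that; of the 177 ranked pairs the ranking survives in 166; one reaction energy alone shifts by 1.0 kcal/mol in the median, at least double the 0.3 kcal/mol of a difference; the 0.6 kcal/mol reflects how the differences scatter, not how accurate the continuum model is.

In this pair the difference changes by 1.7 kcal/mol, outside the rule's 0.6 kcal/mol; no ranking can be given in the gas phase; in the conductor-like model of toluene the tert-butyl member is the lower.

How often such an estimate holds was counted on some computed cases of the class; for further cases it may hold less often.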